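The first reactant, `CC(=O)[C:3]#[N+:6][O-:2]`, is a chain in which C3 is triply bonded to N6, and N6 carries the oxide oxygen O2. As drawn, N6 has a positive formal charge and O2 a negative one. An acetyl group sits on C3. The other reactant, `[CH2:8]=[CH:1]c1ncco1`, is an alkene: C1 bears an oxazole ring, attached through the ring carbon that lies between oxygen and nitrogen, and C8 is a plain methylene end.

What has to change to reach `CC(=O)[C:3]1=[N:6][O:2][CH2:8][C@H:1]1c1ncco1`? C3-C1 forms and O2-C8 forms. C3-N6 drops to a double bond, and C1-C8 drops to a single bond. The product ring is made of C3, N6, O2, C8 and C1, with the acetyl group still on C3 and the oxazole on the neighbouring C1, which is now a stereocentre. The labelled equation is `CC(=O)[C:3]#[N+:6][O-:2].c1coc([CH:1]=[CH2:8])n1>>CC(=O)[C:3]1=[N:6][O:2][CH2:8][C@H:1]1c1ncco1`.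

What does the saddle point look like? In the optimised structure the reacting atoms form a ring of five atoms. The saddle point and the minima on both sides were optimised at B3LYP-D3(BJ)/def2-SVP; every other level named below is a single point on those structures.

How high is the barrier at the geometry's own level? A convention comes before any energy: the level is B3LYP-D3(BJ)/def2-SVP in the gas phase and the energies are given in electronic energy, unless something else is named; a barrier is counted from the separated molecules. The calculation finds a 7.2 kcal/mol barrier in electronic energy above the separated molecules at B3LYP-D3(BJ)/def2-SVP in the gas phase.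

What do the other levels give for the same climb? Taken one name after another, the single points yield a 13.5 kcal/mol barrier in electronic energy above the separated molecules at B3LYP/6-31G(d)//B3LYP-D3(BJ)/def2-SVP in the gas phase. Next stands a 10.0 kcal/mol barrier in electronic energy above the separated molecules at PBE0-D3(BJ)/def2-TZVP//B3LYP-D3(BJ)/def2-SVP in the gas phase. Then comes a 15.3 kcal/mol barrier in electronic energy above the separated molecules at M06-2X/def2-TZVP//B3LYP-D3(BJ)/def2-SVP in the gas phase. One of the two remaining levels has an 11.9 kcal/mol barrier in electronic energy above the separated molecules at ωB97X-D/6-311+G(d,p)//B3LYP-D3(BJ)/def2-SVP in the gas phase. The other has a 14.0 kcal/mol barrier in electronic energy above the separated molecules at ωB97X-D/def2-TZVP//B3LYP-D3(BJ)/def2-SVP in the gas phase.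

How much energy separates the two sides? The geometry's own level has a reaction energy of -42.5 kcal/mol in electronic energy between the separate, relaxed molecules of the two sides at B3LYP-D3(BJ)/def2-SVP in the gas phase. The single points, in the same order, start with a reaction energy of -39.1 kcal/mol in electronic energy between the separate, relaxed molecules of the two sides at B3LYP/6-31G(d)//B3LYP-D3(BJ)/def2-SVP in the gas phase. They continue with a reaction energy of -46.4 kcal/mol in electronic energy between the separate, relaxed molecules of the two sides at PBE0-D3(BJ)/def2-TZVP//B3LYP-D3(BJ)/def2-SVP in the gas phase. After that there is a reaction energy of -46.5 kcal/mol in electronic energy between the separate, relaxed molecules of the two sides at M06-2X/def2-TZVP//B3LYP-D3(BJ)/def2-SVP in the gas phase. The list closes with a reaction energy of -47.0 kcal/mol in electronic energy between the separate, relaxed molecules of the two sides at ωB97X-D/6-311+G(d,p)//B3LYP-D3(BJ)/def2-SVP in the gas phase and a reaction energy of -45.2 kcal/mol in electronic energy between the separate, relaxed molecules of the two sides at ωB97X-D/def2-TZVP//B3LYP-D3(BJ)/def2-SVP in the gas phase.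

How far does each barrier stand from that of the geometry's own level? Set against B3LYP-D3(BJ)/def2-SVP, B3LYP/6-31G(d)//B3LYP-D3(BJ)/def2-SVP raises the barrier, counted from the separated molecules, by 6.3 kcal/mol, both in electronic energy in the gas phase. Set against B3LYP-D3(BJ)/def2-SVP, PBE0-D3(BJ)/def2-TZVP//B3LYP-D3(BJ)/def2-SVP raises the barrier, counted from the separated molecules, by 2.8 kcal/mol, both in electronic energy in the gas phase. Set against B3LYP-D3(BJ)/def2-SVP, M06-2X/def2-TZVP//B3LYP-D3(BJ)/def2-SVP raises the barrier, counted from the separated molecules, by 8.1 kcal/mol, both in electronic energy in the gas phase. Set against B3LYP-D3(BJ)/def2-SVP, ωB97X-D/6-311+G(d,p)//B3LYP-D3(BJ)/def2-SVP raises the barrier, counted from the separated molecules, by 4.7 kcal/mol, both in electronic energy in the gas phase. Set against B3LYP-D3(BJ)/def2-SVP, ωB97X-D/def2-TZVP//B3LYP-D3(BJ)/def2-SVP raises the barrier, counted from the separated molecules, by 6.8 kcal/mol, both in electronic energy in the gas phase.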